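Bonds to make and change in `C=C[CH:9]=[C:4]=O.CCO[CH:6]=[CH2:5]>>C=C[C@H:9]1[C:4](=O)[CH2:5][C@@H:6]1OCC`: C9-C6 forms, C4-C5 forms, C9-C4 drops to a single bond, and C5-C6 drops to a single bond.

The step drawn here, read from left to right, is a [2+2] cycloaddition of a ketene with an alkene to a cyclobutanone.

Left-hand partner, `C=C[CH:9]=[C:4]=O`: a vinylketene. Reading along its chain, a terminal methylene is doubly bonded to the next carbon, which is joined to C9, then comes C4, then the oxygen. C4 is the central ketene carbon: it has two double bonds, one to C9 and one to the oxygen, and it carries no hydrogen. C9 bears one hydrogen and the vinyl group, and its fourth valence goes into the double bond to C4.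

Right-hand partner, `[CH2:5]=[CH:6]OCC`: ethyl vinyl ether. Its one double bond is C5-C6. C5 is the methylene end, with two hydrogens. C6 bears one hydrogen and the ethoxy group, attached through the ether oxygen.

Pairing by label: the ketene carbon C4 meets the methylene end C5, and C9 meets the oxygen-bearing carbon C6. Each of the four labelled carbons takes one new carbon partner. The carbon-oxygen double bond at C4, the vinyl group on C9 and the ethoxy group on C6 all stand outside the list of changing bonds, and they appear unchanged on the right-hand side.

The product `C=C[C@H:9]1[C:4](=O)[CH2:5][C@@H:6]1OCC` is new in its four-membered carbon ring, running C4, C5, C6, C9 and back to C4. C4 is now the ring carbonyl carbon, C5 a ring methylene, and the ethoxy and vinyl groups sit on the neighbouring ring carbons C6 and C9, each of which is drawn as a stereocentre with one hydrogen.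

Both barriers count from the separated molecules, at B3LYP-D3(BJ)/def2-SVP, with geometries and harmonic frequencies of that level, as ideal gases at 298.15 K and 1 atm each; in this class two molecules meet at the saddle point.

A Gibbs free energy of activation adds to the electronic barrier the changes in zero-point energy, thermal enthalpy and, times minus the temperature, entropy.

This reaction's barrier: 10.0 kcal/mol in electronic energy, 23.3 kcal/mol in free energy; the correction is +13.3 kcal/mol.

By itself the entropy term is +12.4 kcal/mol: two molecules that moved freely are one unit at the saddle point, and that motion is now vibration.

Over 86 counted reactions of the class: a median of +14.1 kcal/mol, +12.9 kcal/mol to +14.9 kcal/mol for four in five; here it lies inside that range.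

What to try on a further reaction of the class: add 14.1 kcal/mol, allow a margin of 1.2 kcal/mol; at least four cases in five stayed inside that.

This reaction's own sum, 24.1 kcal/mol, misses the computed 23.3 kcal/mol by 0.8 kcal/mol: inside the margin.

How often such an estimate holds was counted on some computed cases of the class; for further cases it may hold less often.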